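The reaction as drawn, `COC(=O)[C:6]#[N+:2][N-:5]C.c1ccc(C[C:7]#[CH:4])nc1>>COC(=O)[c:6]1[n:2][n:5](C)[cH:4][c:7]1Cc1ccccn1`, places a methyl ester group on C6 and a methyl group on N5, the two ends of the chain C6, N2, N5. N2 stands in the middle of that chain and carries no group. In the second molecule, `[CH:4]#[C:7]Cc1ccccn1`, C4 is the terminal alkyne carbon and still carries its hydrogen, while C7 carries a methylene group that leads to the ring carbon next to the nitrogen of a pyridine ring. As drawn, from left to right, this step is a 1,3-dipolar cycloaddition of a nitrile imine to an alkyne. On the drawing, C6-C7 and N5-C4 are the two bonds that form, and the new ring holds C6, N2, N5, C4 and C7.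

From these structures alone, a forecaster could form a view of both the climb and the overall energy change. The forecaster reasoned that the ester group on C6 would lower the empty orbital of its molecule and ease the addition. The forecaster judged that an alkyne would need a stiffer, more distorted transition structure and that this would hold the barrier up. The forecaster expected a strongly exothermic step because two pi bonds would be traded for two sigma bonds and the product ring would gain a stabilisation of its own.

The level is ωB97M-V/def2-TZVP//B3LYP-D3(BJ)/def2-SVP in the gas phase and the energies are given in electronic energy, unless something else is named; a barrier is counted from the separated molecules. On that count, the calculation arrives at a barrier of 8.6 kcal/mol in electronic energy above the separated molecules at ωB97M-V/def2-TZVP//B3LYP-D3(BJ)/def2-SVP in the gas phase. The blind forecast of 14.0 kcal/mol for the barrier in electronic energy above the separated molecules at ωB97M-V/def2-TZVP//B3LYP-D3(BJ)/def2-SVP in the gas phase lies 5.4 kcal/mol over the calculated value.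

The separated molecules are one zero for the count. The reactant end of the path offers another, and from there the climb comes out as a barrier of 16.4 kcal/mol in electronic energy above the complex of the two partners at ωB97M-V/def2-TZVP//B3LYP-D3(BJ)/def2-SVP in the gas phase. For the two zeros themselves, counted from the complex of the two partners the barrier in electronic energy at B3LYP-D3(BJ)/def2-SVP in the gas phase is 10.9 kcal/mol higher than counted from the separated molecules. The depth of the complex is no sharp number here: in a double-zeta basis close partners borrow each other's basis functions, and that lowers both the complex and the transition state by a few kcal/mol against the separated molecules.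

The next variable is the level of theory. With the saddle point and the minima on both sides kept as optimised at B3LYP-D3(BJ)/def2-SVP, the barrier in electronic energy above the separated molecules in the gas phase comes to 4.2 kcal/mol at B3LYP-D3(BJ)/def2-SVP, 4.6 kcal/mol at PBE0-D3(BJ)/def2-SVP, 7.5 kcal/mol at PBE0-D3(BJ)/def2-TZVP, 11.0 kcal/mol at ωB97X-D/def2-TZVP and 8.6 kcal/mol at ωB97M-V/def2-TZVP. Set against the level of the geometries, in electronic energy in the gas phase, the change from B3LYP-D3(BJ)/def2-SVP to PBE0-D3(BJ)/def2-SVP//B3LYP-D3(BJ)/def2-SVP moves the barrier, counted from the separated molecules, by 0.4 kcal/mol, which counts as about the same. Next, in electronic energy in the gas phase, the change from B3LYP-D3(BJ)/def2-SVP to PBE0-D3(BJ)/def2-TZVP//B3LYP-D3(BJ)/def2-SVP raises the barrier, counted from the separated molecules, by 3.3 kcal/mol. Then, in electronic energy in the gas phase, the change from B3LYP-D3(BJ)/def2-SVP to ωB97X-D/def2-TZVP//B3LYP-D3(BJ)/def2-SVP raises the barrier, counted from the separated molecules, by 6.8 kcal/mol.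

The step ends in `COC(=O)c1nn(C)cc1Cc1ccccn1`. The calculation reaches a -116.7 kcal/mol reaction energy in electronic energy between the separate, relaxed molecules of the two sides at ωB97M-V/def2-TZVP//B3LYP-D3(BJ)/def2-SVP in the gas phase. The blind forecast of -72.0 kcal/mol for the reaction energy in electronic energy between the separate, relaxed molecules of the two sides at ωB97M-V/def2-TZVP//B3LYP-D3(BJ)/def2-SVP in the gas phase lies 44.7 kcal/mol over the calculated value. The path itself ends at a -108.9 kcal/mol reaction energy in electronic energy between the minima at the two ends of the path at ωB97M-V/def2-TZVP//B3LYP-D3(BJ)/def2-SVP in the gas phase. The level of the geometries yields a -105.0 kcal/mol reaction energy in electronic energy between the minima at the two ends of the path at B3LYP-D3(BJ)/def2-SVP in the gas phase.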